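Look at the reaction as drawn: `CCOC(=O)[C@@H:8](C)/[CH:2]=[CH:7]\[CH:4]=[CH2:5]>>CCOC(=O)/[C:8](C)=[CH:2]\[CH:7]=[CH:4]/[CH3:5]`. Start at C8. What does it carry? Four different things: an ethyl ester group, a methyl group, the hydrogen H8 and a diene chain. C8 is therefore a stereocentre. Next to it stands C2, the start of that chain, which runs on through C7 and C4 to C5. C2, C7 and C4 each carry one hydrogen and no substituent, and C5 is a methylene end with two hydrogens. The double bond between C2 and C7 is drawn cis, with C8 and C4 on the same side. A second double bond joins C4 and C5.

The step drawn here, read from left to right, is a [1,5]-sigmatropic hydrogen shift.

Where does the hydrogen start and where does it end? It starts on C8 and ends on C5, at the other end of the chain. H8-C8 breaks and H8-C5 forms, and those are the only two bonds that break or form, one of each. What happens to the carbon chain between them? Its four bonds all stay in place and change their order. C8-C2 rises to a double bond. C2-C7 drops to a single bond. C7-C4 rises to a double bond. C4-C5 drops to a single bond. In the transition state of this step, the ester carbonyl group is s-cis to the forming C8-C2 double bond.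

What is new in the product? C5 is now a methyl group with three hydrogens, and the diene now consists of C8-C2 and C7-C4, the latter drawn cis. C8 bears the ester and methyl groups and no hydrogen, and the stereocentre is gone.

Counted from the reactant at its lowest located minimum; in this class one molecule passes through the saddle point; all at B3LYP-D3(BJ)/def2-SVP, geometries and harmonic frequencies too, as an ideal gas at 298.15 K and 1 atm.

The Gibbs free energy of activation is the electronic barrier plus the changes in zero-point energy and thermal enthalpy, plus the entropy term, which is minus the temperature times the change in entropy.

33.2 kcal/mol in electronic energy, 31.5 kcal/mol in free energy: a correction of -1.7 kcal/mol.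

610 reactions of the class are counted: their median correction is -1.9 kcal/mol, and four of five run from -2.9 kcal/mol to -1.1 kcal/mol; here it lies inside that range.

Among these reactions a correction of -1.9 kcal/mol brought the electronic barrier to the one in free energy, within a margin of 1.0 kcal/mol, in at least four cases in five.

Here: 33.2 kcal/mol less 1.9 kcal/mol leaves 31.3 kcal/mol, against 31.5 kcal/mol computed: 0.2 kcal/mol apart, inside the margin.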